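One furan, `CO[c:2]1[cH:6][cH:9]o[cH:8]1`, carries a methoxy group on C2, and the other, `Br[c:2]1[cH:6][cH:9]o[cH:8]1`, carries a bromo group on that same atom. Nothing else differs between the two reactions. In both rings C2 is bonded to C6 and to C8, and C8 and C9 are the carbons attached to the ring oxygen. The partner in both is the aldehyde `FC(F)[CH:5]=[O:4]`, with a difluoromethyl group on its carbonyl carbon C5. Drawn for the methoxy member, the reaction is `CO[c:2]1[cH:6][cH:9]o[cH:8]1.FC(F)[CH:5]=[O:4]>>CO[C:2]1=[CH:6][C@@H:9]2O[C@H:8]1[C@@H:5](C(F)F)[O:4]2`. Two bonds form, C8-C5 and C9-O4. C2-C6 rises to a double bond, and C8-C2, C6-C9 and C5-O4 each drop to a single bond. The varied group stands on an atom that forms no new bond, next to C8, which forms one.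

What would one expect from these structures? The forecaster reasoned that the furan would supply the electrons and that the carbonyl carbon C5 would be the electrophilic end. It reasoned that the group on C2 would control how nucleophilic C8 would be. The forecaster expected the methoxy group to push electron density onto C8 and to raise the furan's occupied frontier orbital. It expected the bromo group to make C8 slightly less nucleophilic. The forecaster concluded that the methoxy member would have the lower barrier, and that a gap of definite size would separate the two.

The setting, unless another is named: electronic energy, ωB97M-V/def2-TZVP//B3LYP-D3(BJ)/def2-SVP, the gas phase, with a barrier measured from the separated molecules. On the order of the two barriers, the blind forecast that the methoxy member would have the lower barrier holds: the barrier in electronic energy above the separated molecules at ωB97M-V/def2-TZVP//B3LYP-D3(BJ)/def2-SVP in the gas phase for the methoxy member, 11.8 kcal/mol, is lower than that for the bromo member, 16.9 kcal/mol. The blind forecast of 3.0 kcal/mol for the gap by which the methoxy member would lie below the other, both barriers taken in electronic energy above the separated molecules at ωB97M-V/def2-TZVP//B3LYP-D3(BJ)/def2-SVP in the gas phase, came out 2.1 kcal/mol too small. In the calculation, the barrier in electronic energy above the separated molecules at ωB97M-V/def2-TZVP//B3LYP-D3(BJ)/def2-SVP in the gas phase of the bromo member lies 5.1 kcal/mol above that of the methoxy member.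

What do the two transition states look like? The group on C2 stands next to C8, the atom that meets C5. The bond orders are of Wiberg's kind, in the IAO basis, at B3LYP-D3(BJ)/def2-SVP. The geometries show C8-C5 at 1.81 Å and C9-O4 at 2.15 Å at the transition state of the methoxy member, beside C8-C5 at 1.84 Å and C9-O4 at 2.08 Å at the transition state of the bromo member. The two members are about the same in the C8-C5 distance, the share of its change in bond order that C8-C5 has made and the share of its change in bond order that C9-O4 has made, all at the transition state.

How do the two new bonds stand within each member? At the transition state of the methoxy member, C8-C5 is further along than C9-O4, and at the transition state of the bromo member, C9-O4 is less advanced than C8-C5. Along the path, the transition state is central in both members.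

Where does the step end? The reaction energy in electronic energy between the separate, relaxed molecules of the two sides at ωB97M-V/def2-TZVP//B3LYP-D3(BJ)/def2-SVP in the gas phase for the bromo member, -7.0 kcal/mol, is higher than that for the methoxy member, -11.4 kcal/mol.

The bond left to look at is C9-O4. C9 is bonded to C6, and C6 to C2. C9-O4 at the transition state of the bromo member, 2.08 Å, is shorter than that bond at the transition state of the methoxy member, 2.15 Å.

Does the C9-O4 distance at the transition state go along with the barrier in this pair?

In this pair the lower barrier in electronic energy above the separated molecules at ωB97M-V/def2-TZVP//B3LYP-D3(BJ)/def2-SVP in the gas phase goes with the longer C9-O4 distance at the transition state.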